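What could the forecaster see, and what stayed hidden from it? It had the drawn structures, the bonds that change, the level and the medium. It had none of the numbers of the calculation. The reaction as drawn is `n1c(nn[nH]1)[C@@H]1CCCN1S(=O)(c1[c:5](c(Cl)cc(c1)Cl)[O-:4])=O.N(C)C(=O)[CH2:6][Cl:1]>>[CH2:6](C(NC)=O)[O:4][c:5]1c(S(=O)(N2CCC[C@H]2c2nn[nH]n2)=O)cc(cc1Cl)Cl.[Cl-:1]`. The drawing shows a halide displacement at carbon by an aryloxide. On the left, O4 carries the negative charge and is bonded to the ring carbon C5. The two ring carbons next to C5 bear the sulfonyl group and a chlorine. In the chloroacetamide, C6 is a methylene carbon bonded to Cl1 and to the amide carbonyl carbon. O4-C6 forms and C6-Cl1 breaks.

What can be reasoned from structures alone? The forecaster pictured O4 attacking C6 from the back while chloride left along the same axis. It reasoned that the anion would be a poor nucleophile because its charge would be spread into the ring. The forecaster thought that the bare anion would be reactive all the same. It expected the amide carbonyl to stabilise the transition state. The forecaster reasoned that joining two molecules into one would cost free energy and that the ortho groups would add a little more. The forecaster inferred its barrier mainly from that cost. The transition state should be central to slightly late because the nucleophile should be weak. From that picture the forecaster inferred one length for O4-C6 and one for C6-Cl1 in the transition state.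

What has to be known first is the height of the barrier, and reasoning alone cannot supply it. Both geometries and energies were computed with OrbMol v2 (a neural network potential). Throughout, the zero is the separated molecules, in gas-phase free energy (298 K, 1 atm, low modes treated after Grimme), if nothing else is said. The calculation arrives at a barrier that comes to 23.4 kcal/mol. The blind forecast of 17.0 kcal/mol for the barrier came out 6.4 kcal/mol too low. The barrier rests on one starting conformer.

What of the two sides of the drawn reaction? Set against each other, they give a reaction energy that comes to 23.9 kcal/mol between the separate, relaxed molecules of both sides.

Next comes the geometry of the saddle point, and the sceptic's question is what can be pinned down there. Do the three reacting atoms form a straight line? The computed structure shows O4-C6-Cl1 at 163° at the saddle.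

How much bonding is there across the changing bonds? For this, the charges and the Wiberg bond orders are from GFN2-xTB. The computed values are an O4-C6 bond order of 0.42 in the transition structure and a C6-Cl1 bond order of 0.35. Beside these stands the bond from the ring to the oxygen, with a C5-O4 bond order of 1.29.

That leaves the lengths. For the forming bond, the computed saddle point has O4-C6 measuring 1.91 Å at the transition state. The guess of 1.98 Å for O4-C6 came out 0.07 Å too long. Beside it stands an O4-C6 distance of 1.44 Å in the path's last minimum. The breaking bond needs two numbers as well. The calculation sets a C6-Cl1 distance of 1.78 Å at the reactant end beside C6-Cl1 measuring 2.46 Å at the saddle point. The forecast of 2.22 Å for C6-Cl1 was 0.24 Å too short. The potential imitates ωB97M-V in def2-TZVPD.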